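`C/C(C1OCCO1)=[C:4]1\[CH2:2][C:3](=O)[O:9]1`

The bonds to be broken are C2-C4 and C3-O9, both in the ring of the reactant: `C/C(C1OCCO1)=[C:4]1\[CH2:2][C:3](=O)[O:9]1>>CC(C1OCCO1)=[C:4]=[O:9].O=[C:3]=[CH2:2]`. As drawn, from left to right, this step is a [2+2] cycloreversion of a 4-alkylidene beta-lactone to two ketenes.

The reactant has a four-membered ring of C2, C3, O9 and C4. C2 is a methylene carbon, bearing two hydrogens and joined to C3 and C4. C3 is the lactone carbonyl carbon: it carries an exocyclic oxygen by a double bond and is joined by single bonds to C2 and to the ring oxygen O9. O9 links C3 and C4. C4 bears no hydrogen; besides its single bonds to O9 and C2, it has an exocyclic double bond to an unlabelled alkene carbon. That alkene carbon bears a methyl group and a five-membered cyclic acetal, attached through the acetal carbon that lies between the two oxygen atoms of that ring. Neither group stands on a ring atom.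

The four-membered ring opens at two opposite edges: C2-C4 breaks and C3-O9 breaks. C2-C3 rises to a double bond, and O9-C4 rises to a double bond. No bond forms between atoms that are unbonded in the reactant. Two molecules result. One is the parent ketene, in which C3 has double bonds to C2 and to its oxygen, and C2 is a terminal methylene end. The other is a ketene in which C4 has double bonds to O9 and to the alkene carbon, which still bears the methyl group and the acetal ring.

Geometries from B3LYP-D3(BJ)/def2-SVP; on them electronic energies in the gas phase, barriers from the reactant at its lowest located minimum. -1.1 kcal/mol: by so much this step's barrier moves from B3LYP/def2-SVP, 50.6 kcal/mol, to B3LYP-D3(BJ)/def2-SVP, 49.5 kcal/mol. In its class, 42 steps computed alike, the same change comes to -1.3 kcal/mol in the median and to between -1.9 kcal/mol and -1.0 kcal/mol in eight of ten: this step lies inside that span. Add the class's median to a barrier at B3LYP/def2-SVP: in eight of ten or more of these steps the sum lay within 0.6 kcal/mol of the barrier at B3LYP-D3(BJ)/def2-SVP; on a next step of the class allow for as much. On this step itself 50.6 kcal/mol with the median added gives 49.3 kcal/mol, 0.2 kcal/mol from the 49.5 kcal/mol at B3LYP-D3(BJ)/def2-SVP: within that allowance; with nothing added the two barriers lie 1.1 kcal/mol apart; this step is itself among the 42 steps counted.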